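`CS[C:8](=[S:9])[O:6][C@@:7](C)(CC1OCCO1)[CH3:4]`

Start at C7 of the reactant, `CS[C:8](=[S:9])[O:6][C@@:7](C)(CC1OCCO1)[CH3:4]`. This carbon bears O6, two methyl groups, one of them labelled C4, and a methylene group that leads to a five-membered ring with two oxygens. H4 is one of the hydrogens on C4. O6 joins C7 to C8, and C8 carries the doubly bonded S9 and a methylthio group.

What do the two sides of the step demand? The products are `CS[C:8]([SH:9])=[O:6]` and `C[C:7](CC1OCCO1)=[CH2:4]`. H4 passes from C4 to S9: the H4-S9 bond forms, while the H4-C4 bond and the C7-O6 bond break. C4-C7 rises to a double bond, O6-C8 rises to a double bond, and C8-S9 drops to a single bond. At the saddle point the reacting atoms form a ring of six atoms: H4, C4, C7, O6, C8 and S9.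

The step drawn here, read from left to right, is a Chugaev elimination.

Where was this saddle point found? It and the minima on both sides were optimised at B3LYP-D3(BJ)/def2-SVP. The other levels, B3LYP-D3(BJ)/6-31G(d), M06-2X/def2-TZVP and ωB97X-D/def2-TZVP, are single points on those geometries. What does each of them do to the barrier, and how high does the barrier stand at each? The setting, unless another is named: electronic energy, B3LYP-D3(BJ)/def2-SVP, the gas phase, with a barrier measured from the reactant at its lowest located minimum.

Take first the level that differs from the geometry's own in its basis set alone. From B3LYP-D3(BJ)/def2-SVP to B3LYP-D3(BJ)/6-31G(d)//B3LYP-D3(BJ)/def2-SVP the barrier, counted from the reactant at its lowest located minimum, moves by 0.1 kcal/mol: the two values count as about the same; both barriers are in electronic energy in the gas phase.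

Two levels remain, each with a different functional and a different basis set. For the first of these, from B3LYP-D3(BJ)/def2-SVP to M06-2X/def2-TZVP//B3LYP-D3(BJ)/def2-SVP the barrier, counted from the reactant at its lowest located minimum, rises by 7.6 kcal/mol; both barriers are in electronic energy in the gas phase. For the second, from B3LYP-D3(BJ)/def2-SVP to ωB97X-D/def2-TZVP//B3LYP-D3(BJ)/def2-SVP the barrier, counted from the reactant at its lowest located minimum, rises by 3.5 kcal/mol; both barriers are in electronic energy in the gas phase.

How high, then, is the barrier itself at each level? Taking the levels in the same order, with the saddle point and the minima on both sides kept as optimised at B3LYP-D3(BJ)/def2-SVP, the barrier in electronic energy above the reactant at its lowest located minimum in the gas phase comes to 29.6 kcal/mol at B3LYP-D3(BJ)/def2-SVP, 29.5 kcal/mol at B3LYP-D3(BJ)/6-31G(d), 37.2 kcal/mol at M06-2X/def2-TZVP and 33.1 kcal/mol at ωB97X-D/def2-TZVP.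

One question remains: what separates the two sides of the step? The calculation arrives at a reaction energy that comes to 14.7 kcal/mol between the separate, relaxed molecules of the two sides, in electronic energy at B3LYP-D3(BJ)/def2-SVP in the gas phase. Next in the order stands a reaction energy that comes to 17.4 kcal/mol between the separate, relaxed molecules of the two sides, in electronic energy at B3LYP-D3(BJ)/6-31G(d)//B3LYP-D3(BJ)/def2-SVP in the gas phase. Then comes a reaction energy that comes to 13.7 kcal/mol between the separate, relaxed molecules of the two sides, in electronic energy at M06-2X/def2-TZVP//B3LYP-D3(BJ)/def2-SVP in the gas phase. The last value is a reaction energy that comes to 10.6 kcal/mol between the separate, relaxed molecules of the two sides, in electronic energy at ωB97X-D/def2-TZVP//B3LYP-D3(BJ)/def2-SVP in the gas phase.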